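The question: for the reaction `FC(F)(F)c1ccc([N:7]=[N+:1]=[N-:6])cc1.CC[C:3]#[C:4]C>>CC[c:3]1[n:6][n:1][n:7](-c2ccc(C(F)(F)F)cc2)[c:4]1C`, which bonds change and how high is the barrier of the step?

On the azide side, N7 carries the aryl ring, and the trifluoromethyl group stands para to the azide on that six-membered ring. N7 is bonded to N1 and N1 to N6. As drawn, N1 bears the formal positive charge and N6 the formal negative charge, and N6 is the terminal atom with no substituent on it. On the alkyne side, C3 and C4 are joined by the triple bond. C3 carries an ethyl group and C4 a methyl group, and neither carbon bears a hydrogen.

The product as drawn is a five-membered ring of C3, N6, N1, N7 and C4, with three nitrogens in a row and two carbons side by side. Reading round this ring gives the new connections: N7 is bonded to C4, and N6 is bonded to C3. So two bonds form, N7-C4 and N6-C3. Nothing breaks: N7-N1, N1-N6 and C4-C3 all stay as ring bonds, each going down in bond order. The substituents stay where they were, the aryl ring on N7, the methyl group on C4 and the ethyl group on C3. In the product, then, the nitrogen with the aryl ring and the carbon with the methyl group are neighbours, and the carbon with the ethyl group sits next to N6. N1 takes on no new partner and stays between N7 and N6. At the saddle point the reacting atoms form a ring of five atoms.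

The height of the barrier is the next question. Each number in a solvent rests on single points at the gas-phase geometries, in electronic energy at B3LYP-D3(BJ)/def2-SVP, and is set against the gas phase; the barrier is counted from the complex of the two partners; up to 0.5 kcal/mol counts as about the same. For this step the calculation gives a barrier of 21.6 kcal/mol in the gas phase. With the conductor-like model, acetonitrile raises the barrier by 0.5 kcal/mol; toluene raises it by 0.3 kcal/mol: both count as about the same as in the gas phase. N7 and C4 are the pair that brings the aryl ring and the methyl group to one new bond. With SMD, acetonitrile lowers the barrier by 0.1 kcal/mol; toluene lowers it by 0.7 kcal/mol: the first counts as about the same as in the gas phase. N6 and C3 are the other pair, the terminal nitrogen and the carbon with the ethyl group. The two continuum models part most for toluene: SMD gives a barrier 1.0 kcal/mol lower than the conductor-like model. By charge is meant the IAO charge. The labelled atoms are the azide nitrogens N7, N1 and N6 and the alkyne carbons C3 and C4: N7-C4 and N6-C3 form, while N7-N1, N1-N6 and C4-C3 go down in bond order. Signs aside, the labelled atoms bear 0.30 e less charge at the transition state than at the reactant end of the path. In every 100 steps computed alike whose labelled atoms bear over 0.10 e less charge, signs aside, at the transition state, acetonitrile in the conductor-like model lowers the barrier in 31, raises it in 34 and leaves it about the same in 35: this step belongs to the 35 with about the same barrier; in SMD acetonitrile leaves this step's barrier about the same.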